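`C[C:1]#[CH:9].C1CCC([S:5][OH:6])C1>>C[C:1](=[CH2:9])[S@:5](C1CCCC1)=[O:6]`

`C[C:1]#[CH:9].C[S:5][OH:6]>>C[C:1](=[CH2:9])[S@:5](C)=[O:6]`

Taken from left to right as drawn, the one reaction is a syn addition of a sulfenic acid to an alkyne over five centres, giving the vinyl sulfoxide and so is the other.

In both the cyclopentyl member and the methyl member, the left-hand side holds the same alkyne, whose triple bond joins C1, which carries a methyl group, to the terminal carbon C9, which carries one hydrogen. The partner on the left-hand side is in each case a sulfenic acid: S5 is singly bonded to O6, and O6 carries the hydrogen H6. The right-hand side of each reaction is one molecule, a vinyl sulfoxide. Two bonds are new there: C1-S5 forms between the inner alkyne carbon and the sulfur, and C9-H6 forms at the terminal carbon, which ends up as a methylene group. One bond is gone: O6-H6 breaks. C9-C1, a triple bond on the left-hand side, is a double bond on the right-hand side, and the sulfur-oxygen bond, single on the left-hand side, is drawn double on the right-hand side. The one group that is changed is the group on S5: a cyclopentyl ring, joined through one ring carbon, in the cyclopentyl member, and a methyl group in the methyl member. On both sides of each reaction it sits directly on S5, an atom whose bonds change.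

Two reaction energies within 1.0 kcal/mol of each other are too close to call; otherwise the more negative one is named as the lower; the four reaction energies are computed at B3LYP-D3(BJ)/def2-SVP for the gas phase; the same structures, optimised at B3LYP-D3(BJ)/def2-SVP, are used for both kinds of energy, and the harmonic frequencies come from that level; both reaction energies are defined alike: the difference between the separate, relaxed molecules of the two sides, with the left-hand side subtracted; each free energy is that of ideal gases at 1 atm and 298.15 K; where two molecules become one, the free motion of two is traded for vibration in one, and the entropy so lost puts the reaction energy in free energy above the electronic one.

The reaction energies in electronic energy are -27.5 kcal/mol (the cyclopentyl member) and -25.2 kcal/mol (the methyl member): a difference of 2.3 kcal/mol, and the cyclopentyl member lies lower.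

The cyclopentyl member's reaction energy in free energy amounts to -13.9 kcal/mol, the methyl member's to -11.1 kcal/mol: a difference of 2.8 kcal/mol, and the cyclopentyl member lies lower.

On paper, the methyl member's reaction forwards and the cyclopentyl member's backwards add up to an exchange, whose energy is the methyl member's reaction energy less the cyclopentyl member's.

On going from electronic energy to free energy the reaction energy of the cyclopentyl member shifts by +13.6 kcal/mol, the one of the methyl member by +14.1 kcal/mol; with its sign, the difference is +2.3 kcal/mol before and +2.8 kcal/mol after the change, 0.5 kcal/mol apart.

In this class, where 217 pairs of 172 reactions are counted, a reaction energy shifts by 14.9 kcal/mol in the median, a difference by 0.4 kcal/mol (sizes only); eight in ten differences change by 0.8 kcal/mol at most; a lower member can be named in electronic energy in 144 pairs: in free energy the same member is lower in 135, the other in none, and the call is too close in 9; this pair was itself counted.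

If a further pair from the class is to be judged, carry the difference in electronic energy over unchanged; eight times out of ten the difference in free energy lies within 0.8 kcal/mol of that; in 135 of the 144 ranked pairs the lower member stays the same; for a single reaction energy the median shift is 14.9 kcal/mol, two times the difference's 0.4 kcal/mol or more; agreement between the two settings is counted; the accuracy of the harmonic treatment is a separate matter.

In this pair the difference changes by 0.5 kcal/mol, within the rule's 0.8 kcal/mol; and the cyclopentyl member keeps the lower reaction energy from electronic energy to free energy.

How often such an estimate holds was counted on some computed cases of the class; for further cases it may hold less often.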